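`c1ccc([N+:5](=[CH2:3])[O-:2])cc1.CC/[CH:9]=[CH:4]/C=O`

The ring of atoms in which the bonds change has five members at the saddle point, O2, N5, C3, C4 and C9, and the reaction as drawn is `c1ccc([N+:5](=[CH2:3])[O-:2])cc1.CC/[CH:9]=[CH:4]/C=O>>CC[C@H:9]1[O:2][N:5](c2ccccc2)[CH2:3][C@@H:4]1C=O`. As drawn, from left to right, this step is a 1,3-dipolar cycloaddition of a nitrone to an alkene. In the nitrone `c1ccc([N+:5](=[CH2:3])[O-:2])cc1`, N5 bears a phenyl ring, a formal positive charge, a double bond to the methylene end C3 and a single bond to O2, which bears a formal negative charge. The alkene partner `CC/[CH:9]=[CH:4]/C=O` is an unsaturated aldehyde, drawn trans. Its double bond joins C4 and C9: C4 bears the formyl group and one hydrogen, and C9 bears an ethyl group and one hydrogen. Two bonds form: C3-C4 joins the methylene end to the formyl-bearing carbon, and O2-C9 joins the oxygen to the ethyl-bearing carbon. C3-N5 drops to a single bond, and C4-C9 drops to a single bond. The product `CC[C@H:9]1[O:2][N:5](c2ccccc2)[CH2:3][C@@H:4]1C=O` holds a new saturated five-membered ring, an isoxazolidine, with the formal charges gone from N5 and O2; C4 now bears C3 and the formyl group, C9 bears O2 and the ethyl group, and both are stereocentres as drawn. With the formyl group as reference, the saddle point is exo, and the carbonyl group on C4 is s-trans. The two barriers are taken from the separated molecules; one level serves throughout, B3LYP-D3(BJ)/def2-SVP in the gas phase, for geometries and harmonic frequencies too; in this class two molecules meet at the saddle point. The energy that vibrations keep at absolute zero, the zero-point energy, differs between starting point and saddle point: that difference is added to the electronic barrier. This step's barrier is 2.0 kcal/mol in electronic energy and 3.5 kcal/mol with zero-point energy: a correction of +1.5 kcal/mol. Over 319 counted steps of the class: a median correction of +1.6 kcal/mol, +1.2 kcal/mol to +1.9 kcal/mol for four in five; this step's correction lies inside that range. An estimate for a further step of the class: its electronic barrier and 1.6 kcal/mol on top, give or take 0.4 kcal/mol; at least four counted steps in five bear that out. Applied here the rule yields 3.6 kcal/mol, the calculation 3.5 kcal/mol; that leaves 0.1 kcal/mol, which is inside the margin.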